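The tert-butyl member: `CC(C)(C)/[C:2](C)=[S+:9]/[O-:4].N#C[C:1]#[C:7]C#N>>CC(C)(C)[C@@:2]1(C)[S:9][O:4][C:7](C#N)=[C:1]1C#N`

The cyanomethyl member: `C/[C:2](CC#N)=[S+:9]\[O-:4].N#C[C:1]#[C:7]C#N>>C[C@:2]1(CC#N)[S:9][O:4][C:7](C#N)=[C:1]1C#N`

The two reactions drawn here belong to one class: read from left to right, each is a 1,3-dipolar cycloaddition of a sulfine (a thiocarbonyl oxide) to an alkyne.

Single change between the two: the group on C2, a tert-butyl group in the tert-butyl member and a cyanomethyl group, a methylene carrying a cyano group, in the cyanomethyl member. Everything else in the drawings is common to both. C2 carries a methyl group in each member and is the carbon of the sulfine, double-bonded to S9. S9 carries the formal plus charge and O4, attached to it, the formal minus charge. The partner is one alkyne in both members: C1 triple-bonded to C7, with a cyano group on each of these two carbons.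

Two bonds form: C2-C1 and O4-C7. No bond breaks as drawn. C2-S9 drops to a single bond, and C1-C7 goes from triple to double. The varied group therefore sits directly on an atom that gains a bond. Each product is a neutral five-membered ring running C2, S9, O4, C7, C1 and back to C2. C2 is now a stereocentre, bonded to S9, C1, the methyl group and the varied group.

The two barriers have one kind of zero: the separated molecules; each structure is the one optimised at B3LYP-D3(BJ)/def2-SVP, whatever the level of its energy; the kind of energy and the medium stay the same throughout: electronic energy, in the gas phase; a gap is called only where it is larger than 1.0 kcal/mol.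

For the tert-butyl member the barrier at B3LYP-D3(BJ)/def2-SVP is 8.0 kcal/mol, for the cyanomethyl member it is 10.3 kcal/mol; between the two lies a gap of 2.3 kcal/mol, the tert-butyl member being the lower.

At ωB97M-V/def2-TZVP one finds a barrier of 17.0 kcal/mol for the tert-butyl member and of 19.3 kcal/mol for the cyanomethyl member, a gap of 2.3 kcal/mol with the tert-butyl member as the lower.

Set against B3LYP-D3(BJ)/def2-SVP, ωB97M-V/def2-TZVP moves the tert-butyl member's barrier by +9.0 kcal/mol and the cyanomethyl member's by +9.0 kcal/mol; the gap, the cyanomethyl member's barrier less the tert-butyl member's, stays at +2.3 kcal/mol: no move, to the tenth.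

With 562 pairs of 457 reactions of this class counted, barriers move by 10.3 kcal/mol in the median, gaps by 0.5 kcal/mol, each taken without its sign; in eight of ten pairs the gap moves by 1.1 kcal/mol at most; counted over the 276 pairs whose gap is called at B3LYP-D3(BJ)/def2-SVP: the same order at ωB97M-V/def2-TZVP in 214, the other order in none, too close to call in 62; the count holds this pair too.

If a further pair of this class is in question, the gap at B3LYP-D3(BJ)/def2-SVP carries over to ωB97M-V/def2-TZVP as it is, within 1.1 kcal/mol in eight cases of ten; a barrier by itself moves by 10.3 kcal/mol in the median, at least twice as far as a gap (0.5 kcal/mol); none of these numbers says how accurate either level is.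

Worked on this pair: a move of 0.0 kcal/mol, within the 1.1 kcal/mol that eight of ten keep; and the order stands: the lower barrier is the tert-butyl member's at B3LYP-D3(BJ)/def2-SVP and at ωB97M-V/def2-TZVP.

How often such an estimate holds was counted on some computed cases of the class; for further cases it may hold less often.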